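Student: In `[CH2:1]=[C:6]([N:2]=[O:4])[N:8](C)C`, how high is the barrier for moving the dimethylamino group from carbon onto the nitroso nitrogen, and what does the saddle point look like?

Tutor: Let me begin where a forecaster began who had seen only the drawn structures. The forecaster pictured the step as a shift of N8 between two neighbouring atoms. It reasoned that N8 would have to bridge C6 and N2 at the saddle point. The lone pair of N8 was expected to reach toward the nitroso nitrogen. The forecaster argued that this lone pair would be tied up in conjugation through C6, so that it would not be freely available for the attack, but mistakenly took that conjugation to run toward the nitroso group, when in this enamine it runs toward C1. It thought the N8-C6 bond should carry some double-bond character for the same cause. In the forecaster's view an amino nitrogen would also migrate reluctantly through a three-centre arrangement. The forecaster concluded that the climb would be costly. It expected a transition state of late character, since the product would give up the conjugated enamine for a cumulene with separated charges. The forecaster guessed that N8-C6 would already be stretched a good way from its enamine value, and that N8-N2 would be longer than its final single bond yet clearly bonding.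

Now the drawn structures themselves. The whole change is `C[N:8](C)[C:6]([N:2]=[O:4])=[CH2:1]>>C[N:8](C)[N+:2]([O-:4])=[C:6]=[CH2:1]`. N8-N2 forms and N8-C6 breaks, and the product `[CH2:1]=[C:6]=[N+:2]([O-:4])[N:8](C)C` carries a formal positive charge on N2 and a formal negative charge on O4. At the transition state N8, C6 and N2 make up a three-membered ring.

Take the geometry of that ring, one bond at a time. The optimised path has N8-C6 at 1.38 Å at the reactant end of the path, and at the saddle point it has N8-C6 at 2.03 Å at the transition state. The forecast of 1.95 Å for N8-C6 came out 0.08 Å too short, which counts as a hit. The new bond comes next: the calculation finds N8-N2 at 2.01 Å, against N8-N2 at 1.46 Å at the product end of the path. On this distance, the blind forecast of 1.80 Å for N8-N2 at the transition state came out 0.21 Å too short.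

To ask how far each bond has come we need a convention: charges are IAO charges and bond orders are Wiberg bond orders in the IAO basis, at B3LYP-D3(BJ)/def2-SVP. The saddle point shows N8-C6 with a bond order of 0.32 at the transition state and N8-N2 with a bond order of 0.38. Put as progress, N8-C6 stands at 74% of its change in bond order, while N8-N2 stands at 41% of its change in bond order. Further, on average the two forming and breaking bonds stand at 57% of their change in bond order. As for the place of the saddle point along the path, the blind forecast that the transition state would be late does not hold: this is a central transition state.

That leaves your question about the height. A word on the energies: barriers are counted from the minimum at the reactant end of the path; unless something else is named they are given in electronic energy, in the gas phase, at ωB97M-V/def2-TZVP//B3LYP-D3(BJ)/def2-SVP. The two ends of the path are separated by a reaction energy of 37.3 kcal/mol in electronic energy between the minima at the two ends of the path at ωB97M-V/def2-TZVP//B3LYP-D3(BJ)/def2-SVP in the gas phase. The computed climb comes out as a barrier of 81.5 kcal/mol in electronic energy above the minimum at the reactant end of the path at ωB97M-V/def2-TZVP//B3LYP-D3(BJ)/def2-SVP in the gas phase. The blind forecast of 36.0 kcal/mol for the barrier in electronic energy above the minimum at the reactant end of the path at ωB97M-V/def2-TZVP//B3LYP-D3(BJ)/def2-SVP in the gas phase came out 45.5 kcal/mol too low.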